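I start with the ring of atoms in which the bonds change, and for that I need the drawing: `N#C/[CH:6]=[CH:4]/[CH:9]=[CH2:2].C[C:7](c1ncco1)=[S:3]>>C[C@:7]1(c2ncco2)[CH2:2][CH:9]=[CH:4][C@@H:6](C#N)[S:3]1`. Partner A is `[CH2:2]=[CH:9]/[CH:4]=[CH:6]/C#N`, which bears C2, C4, C6 and C9, and partner B is `C[C:7](=[S:3])c1ncco1`, which bears S3 and C7. The step drawn here, read from left to right, is a hetero-Diels-Alder reaction of a diene with a thiocarbonyl compound.

The ring has six atoms. I walk around it: C2, C9, C4, C6, S3, C7, and back to C2. Two bonds form: C2-C7 and C6-S3. That closes the ring. Now the drawn bonds inside it. C7-S3 drops to a single bond. C2-C9 drops to a single bond. C4-C6 drops to a single bond. C9-C4 rises to a double bond. The product is `C[C@]1(c2ncco2)CC=C[C@@H](C#N)S1`, and its ring holds one sulfur and five carbons.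

Next, the groups. C6 carries the cyano group. C2 is a bare methylene end. C7 carries a methyl group and a five-membered ring with nitrogen and oxygen in it.

That leaves me with open questions. How far has each new bond come at the saddle point? Which partner gives electrons? How high is the climb, and where does the step end?

I take the geometry first. The transition state is endo, and its six reacting atoms form the ring I just walked. The optimised structure has 2.21 Å for C2-C7 and 2.47 Å for C6-S3 at the transition state. For comparison, I take C2-C7 measuring 1.55 Å at the product end of the path and C6-S3 measuring 1.88 Å.

Now a scale. The charges are IAO charges and the bond orders are of Wiberg's kind, in the IAO basis, at B3LYP-D3(BJ)/def2-SVP. How far has each new bond come? C2-C7 has made 38% of its change in bond order at the transition state, and C6-S3 has made 39% of its change in bond order. At the transition state, C6-S3 and C2-C7 are about equally far along, with a synchronicity of 0.99 at the transition state.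

The old frame is moving too. In partner A, I read C9-C4 with a bond order of 1.39 at the transition state, C2-C9 with a bond order of 1.47 and C4-C6 with a bond order of 1.42. In partner B, I find C7-S3 with a bond order of 1.39.

Where does this point lie between the two ends? The saddle point is early. Along the path the bonds change in one stage.

Now the electrons. Which partner gives them? I begin with the frontier orbitals. The gap from the HOMO of partner B to the LUMO of partner A at B3LYP-D3(BJ)/def2-SVP, 3.7 eV, is smaller than the gap from the HOMO of partner A to the LUMO of partner B at B3LYP-D3(BJ)/def2-SVP, 4.3 eV. As for the charge, partner A has given up 0.11 e of charge at the transition state, and partner B has taken up 0.11 e of charge at the transition state.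

Now the height. Unless something else is named, an energy here is an electronic energy at ωB97M-V/def2-TZVP on geometries from B3LYP-D3(BJ)/def2-SVP in the gas phase and a barrier is counted from the separated molecules. The climb comes out as a 13.9 kcal/mol barrier above the separated molecules, in electronic energy at ωB97M-V/def2-TZVP//B3LYP-D3(BJ)/def2-SVP in the gas phase. And where does the step end? The calculation places the end at a reaction energy of -36.2 kcal/mol between the separate, relaxed molecules of the two sides, in electronic energy at ωB97M-V/def2-TZVP//B3LYP-D3(BJ)/def2-SVP in the gas phase.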